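Look at the two molecules before you think about any energy. The diene `CS(=O)(=O)[C:4]([CH:5]=[CH2:7])=[CH2:1]` carries a methylsulfonyl group on C4, one of its two inner carbons; C5 next to it bears only hydrogen, and both ends, C1 and C7, are plain methylene carbons. The partner `O=C[C:6](Br)=[CH2:8]` has a bromine atom and an aldehyde group on one and the same alkene carbon, C6, while C8 is an unsubstituted methylene end.

What has to happen to reach `CS(=O)(=O)[C:4]1=[CH:5][CH2:7][C@@:6](Br)(C=O)[CH2:8][CH2:1]1`? Two bonds form: C7-C6 is a new bond, and C1-C8 is a new bond. C7-C5 drops to a single bond, C4-C1 drops to a single bond, C6-C8 drops to a single bond, and C5-C4 rises to a double bond. The product is a six-membered carbon ring in which C6 holds bromine, the aldehyde group and two ring neighbours.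

And the shape at the top of the path? At the saddle point the reacting atoms form a ring of six atoms, the diene is s-cis, and the approach is exo. That saddle point and the minima on both sides were optimised at B3LYP-D3(BJ)/def2-SVP; every other level you will meet here is a single point on those structures.

Now you need a convention for the energies. Note it once: unless something else is named, an energy here is an electronic energy at B3LYP-D3(BJ)/def2-SVP in the gas phase, and a barrier is counted from the separated molecules. How high is the climb? At the geometry's own level the calculation finds a barrier of 7.5 kcal/mol in electronic energy above the separated molecules at B3LYP-D3(BJ)/def2-SVP in the gas phase, and the step ends with a reaction energy of -52.1 kcal/mol in electronic energy between the separate, relaxed molecules of the two sides at B3LYP-D3(BJ)/def2-SVP in the gas phase.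

What does the number become at another level? Take the level with the same functional name next. The single points yield a barrier of 10.7 kcal/mol in electronic energy above the separated molecules at B3LYP-D3(BJ)/def2-TZVP//B3LYP-D3(BJ)/def2-SVP in the gas phase. As for the shift, set against B3LYP-D3(BJ)/def2-SVP, B3LYP-D3(BJ)/def2-TZVP//B3LYP-D3(BJ)/def2-SVP raises the barrier, counted from the separated molecules, by 3.2 kcal/mol, both in electronic energy in the gas phase. Across the whole step this level has a reaction energy of -44.9 kcal/mol in electronic energy between the separate, relaxed molecules of the two sides at B3LYP-D3(BJ)/def2-TZVP//B3LYP-D3(BJ)/def2-SVP in the gas phase.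

Then comes the remaining level. Here you get a barrier of 8.0 kcal/mol in electronic energy above the separated molecules at PBE0-D3(BJ)/def2-TZVP//B3LYP-D3(BJ)/def2-SVP in the gas phase, beside a reaction energy of -56.1 kcal/mol in electronic energy between the separate, relaxed molecules of the two sides at PBE0-D3(BJ)/def2-TZVP//B3LYP-D3(BJ)/def2-SVP in the gas phase. Set against B3LYP-D3(BJ)/def2-SVP, PBE0-D3(BJ)/def2-TZVP//B3LYP-D3(BJ)/def2-SVP moves the barrier, counted from the separated molecules, by 0.5 kcal/mol, which counts as about the same, both in electronic energy in the gas phase.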